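`CCC[C:3](=[C:7]=[O:4])[C:5](C)=[O:9].[CH:1]#[CH:8]>>CCC[c:3]1[c:7](=[O:4])[cH:8][cH:1][o:9][c:5]1C`

`C[C:5](=[O:9])[C:3](C1OCCO1)=[C:7]=[O:4].[CH:1]#[CH:8]>>C[c:5]1[o:9][cH:1][cH:8][c:7](=[O:4])[c:3]1C1OCCO1`

Each of the two reactions drawn here, read from left to right, is a [4+2] cycloaddition of an alpha-oxoketene with an alkyne to a 4H-pyran-4-one.

In both the propyl member and the 1,3-dioxolan-2-yl member, the reacting frame is the same. Acetylene supplies C1 and C8, joined by a triple bond. The other partner carries a ketene unit, with C7 doubly bonded to O4 and to C3, and C3 also bears an acetyl group whose carbonyl is C5 and O9. Two bonds form: O9-C1 and C7-C8. No pair of atoms in the frame comes apart, and the remaining changes are changes of bond order. C3-C7 drops to a single bond, O9-C5 drops to a single bond, C5-C3 rises to a double bond, and C1-C8 becomes a double bond. The one group that differs stands on C3. In the propyl member it is a straight chain of three carbons; in the 1,3-dioxolan-2-yl member it is a five-membered ring with two oxygen atoms, attached through the carbon between them. C3 forms no new bond to another atom; it stands next to C7, which forms one. Each product holds a six-membered ring with one oxygen atom. The ring atoms are O9, C1, C8, C7, C3 and C5; O4 is a carbonyl oxygen on C7, C5 carries a methyl group, and the varied group remains on C3.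

For either member a barrier is the height above the separated molecules; a gap is called only where it is larger than 1.0 kcal/mol; the numbers compared are electronic energies in the gas phase; one set of geometries, from B3LYP-D3(BJ)/def2-SVP, serves both levels. At B3LYP-D3(BJ)/def2-SVP, the propyl member has a barrier of 18.2 kcal/mol and the 1,3-dioxolan-2-yl member one of 16.1 kcal/mol; between the two lies a gap of 2.1 kcal/mol, the 1,3-dioxolan-2-yl member being the lower. At B3LYP-D3(BJ)/def2-TZVP the calculation gives 21.7 kcal/mol for the propyl member and 19.6 kcal/mol for the 1,3-dioxolan-2-yl member; between the two lies a gap of 2.1 kcal/mol, the 1,3-dioxolan-2-yl member being the lower. Set against B3LYP-D3(BJ)/def2-SVP, B3LYP-D3(BJ)/def2-TZVP moves the propyl member's barrier by +3.5 kcal/mol and the 1,3-dioxolan-2-yl member's by +3.5 kcal/mol: taken as the 1,3-dioxolan-2-yl member's barrier less the propyl member's, the gap is -2.1 kcal/mol before the change and after, no move to the tenth. Across 299 counted pairs of 216 reactions in this class, by size, the median move is 3.6 kcal/mol for a barrier and 0.3 kcal/mol for a gap, and eight gaps of ten move by 0.6 kcal/mol or less; 196 of the pairs have a gap that is called at B3LYP-D3(BJ)/def2-SVP: at B3LYP-D3(BJ)/def2-TZVP the order is kept in 179 of these, turned round in none and too close to call in 17; the count holds this pair too. Should a further pair of this class come up, the gap at B3LYP-D3(BJ)/def2-SVP carries over to B3LYP-D3(BJ)/def2-TZVP as it is, within 0.6 kcal/mol in eight cases of ten; against a gap's 0.3 kcal/mol, a barrier's own median move is 3.6 kcal/mol: twice as much or more; what is counted is how the change of level carries through a pair, not the error of either level. Here the gap moves by 0.0 kcal/mol and so lies within the 0.6 kcal/mol that eight of ten keep; the pair's order holds: the 1,3-dioxolan-2-yl member has the lower barrier at B3LYP-D3(BJ)/def2-SVP and at B3LYP-D3(BJ)/def2-TZVP.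

How often such an estimate holds was counted on some computed cases of the class; for further cases it may hold less often.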